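What happens in this step, and how much does its barrier depend on the calculation behind it?

Begin with the groups on the drawing: `CC(=O)c1ccc(-c2cnc[c:6]([N:7]=[N+:2]=[N-:3])[n:4]2)cc1>>CC(=O)c1ccc(-c2cnc[c:6]3[n:7][n:2][n:3][n:4]23)cc1`. As drawn, from left to right, this step is an azide-tetrazole ring closure.

The reactant is built on a pyrazine ring, a six-membered ring with two nitrogens para to each other. C6 is a carbon of that ring and carries the azide group through N7. The azide chain runs from N7 through N2 to N3, with a formal plus charge on the central atom N2 and a formal minus charge on the end atom N3. Beside C6 in the ring stands N4, a ring nitrogen with two ring neighbours and no substituent. The other ring neighbour of N4 is a carbon bearing a benzene ring, and that benzene ring has an acetyl group para to the link. Counted along the chain and through C6, N3 and N4 lie four bonds apart.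

The bond that forms is N4-N3, joining the end of the azide chain to the ring nitrogen. In the reactant, C6-N7 is drawn single and N2-N3 double; in the product, both belong to the new ring. The product carries a new five-membered ring of one carbon and four nitrogens, which shares the atoms C6 and N4 with the six-membered ring. N4 now bears three ring bonds, and the drawing of the product has no formal charges.

Barriers from the reactant at its lowest located minimum, in electronic energy, in the gas phase, on geometries optimised at B3LYP-D3(BJ)/def2-SVP. This step's barrier reads 23.9 kcal/mol at M06-2X/def2-TZVP and 20.7 kcal/mol at ωB97M-V/def2-TZVP, a move by -3.2 kcal/mol. Computed alike, 430 steps of its class show a median move of -3.4 kcal/mol; eight of ten of those steps lie between -3.6 kcal/mol and -2.9 kcal/mol: this step lies inside that span. Take the barrier at M06-2X/def2-TZVP of a next step computed alike and add the median of its class; the barrier at ωB97M-V/def2-TZVP should lie within 0.5 kcal/mol of that: the sum lay that near in eight of ten or more of the steps counted. Left as it stands, this step's 23.9 kcal/mol at M06-2X/def2-TZVP lies 3.2 kcal/mol from its barrier at ωB97M-V/def2-TZVP; counting the median in, the sum is 20.5 kcal/mol, the distance 0.2 kcal/mol: within the allowance. The 430 steps counted do not include this step.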